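`O=c1o[cH:9][cH:8][cH:1][c:4]1C(F)(F)F.OC[C:7]#[CH:2]>>O=C1O[C@H:9]2[CH:8]=[CH:1][C@:4]1(C(F)(F)F)[C:7](CO)=[CH:2]2`

`O=c1o[cH:9][cH:8][cH:1][c:4]1C(F)(F)F.[CH:7]#[CH:2]>>O=C1O[C@H:9]2[CH:8]=[CH:1][C@:4]1(C(F)(F)F)[CH:7]=[CH:2]2`

Each of the two reactions drawn here, read from left to right, is a Diels-Alder reaction of a 2-pyrone with an alkyne.

The hydroxymethyl member and the hydrogen member start from the same pyrone, `O=c1o[cH:9][cH:8][cH:1][c:4]1C(F)(F)F`: a six-membered ring of one oxygen and five carbons, in which the carbonyl carbon is bonded to the ring oxygen and to C4. The ring oxygen is also bonded to C9, and the diene runs from C9 through C8 and C1 to C4. C9, C8 and C1 each carry one hydrogen, and a trifluoromethyl group stands on C4. In both members two bonds form, C4-C7 and C9-C2, and no bond breaks as drawn. C7-C2 goes from a triple to a double bond, C8-C9 and C4-C1 each drop to a single bond, and C1-C8 rises to a double bond.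

The partner is a terminal alkyne, with one hydrogen on C2 in both members. The one group changed is the substituent on C7: the hydroxymethyl member, `[CH:2]#[C:7]CO`, has a hydroxymethyl group there, and the hydrogen member, `[CH:7]#[CH:2]`, has a hydrogen. C7 is itself a reacting atom, the alkyne carbon that gains a bond to C4. The products, `O=C1O[C@H:9]2[CH:8]=[CH:1][C@:4]1(C(F)(F)F)[C:7](CO)=[CH:2]2` for the hydroxymethyl member and `O=C1O[C@H:9]2[CH:8]=[CH:1][C@:4]1(C(F)(F)F)[CH:7]=[CH:2]2` for the hydrogen member, are bridged bicyclic lactones. C4 and C9 are their bridgeheads, linked by three two-atom bridges: the carbonyl carbon with the ring oxygen, C1 with C8, and C7 with C2.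

At 1.0 kcal/mol or less a gap counts as too close to call; a barrier means, for both members, the height above the separated molecules; both media use one set of geometries, optimised in the gas phase; every barrier below is an electronic energy at B3LYP-D3(BJ)/def2-SVP.

The barriers in the gas phase are 17.1 kcal/mol for the hydroxymethyl member and 17.9 kcal/mol for the hydrogen member; the gap, 0.8 kcal/mol, is too close to call.

For the hydroxymethyl member the barrier in a conductor-like polarizable continuum model of acetonitrile is 18.4 kcal/mol, for the hydrogen member it is 19.5 kcal/mol: the hydroxymethyl member has the lower barrier, by 1.1 kcal/mol.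

Going from the gas phase to the conductor-like model of acetonitrile, the barrier of the hydroxymethyl member moves by +1.3 kcal/mol, that of the hydrogen member by +1.6 kcal/mol: the gap (the hydrogen member's barrier less the hydroxymethyl member's) goes from +0.8 kcal/mol to +1.1 kcal/mol and so moves by 0.3 kcal/mol.

Among 533 counted pairs that 315 reactions of the class form, a gap moves by 0.5 kcal/mol in the median where a barrier moves by 1.2 kcal/mol (sizes alone), and by 0.9 kcal/mol or less in eight pairs of ten; where the gap is called in the gas phase, in 344 pairs, the order holds in the conductor-like model of acetonitrile in 308, turns in none and is too close to call in 36; this pair is among those counted.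

For a further pair of this class, carry the gap over from the gas phase to the conductor-like model of acetonitrile unchanged and allow 0.9 kcal/mol, which covers eight cases of ten; a single barrier is another matter: its median move, 1.2 kcal/mol, is at least twice the gap's, 0.5 kcal/mol; what is counted is what the change of medium does to a pair's gap, not the error of the continuum model.

Here the gap moves by 0.3 kcal/mol, which is within the allowance of 0.9 kcal/mol; and an order that cannot be called in the gas phase is called in the conductor-like model of acetonitrile: the lower barrier is the hydroxymethyl member's.

How often such an estimate holds was counted on some computed cases of the class; for further cases it may hold less often.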